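Two bonds have to be made in `C=C/[CH:1]=[N+:6](/C)[O-:3].NC(=O)[CH:7]=[CH2:8]>>C=C[C@@H:1]1[N:6](C)[O:3][C@H:7](C(N)=O)[CH2:8]1`: C1-C8 and O3-C7. As drawn, from left to right, this step is a 1,3-dipolar cycloaddition of a nitrone to an alkene. The nitrone supplies C1, N6 and O3. C1 carries one hydrogen and a vinyl group and is doubly bonded to N6; N6 bears a methyl group and the formal positive charge, and O3 bears the formal negative charge. The alkene is acrylamide, with its double bond between C7 and C8: C7 carries one hydrogen and the carbamoyl group, and C8 is a methylene end. C1-N6 drops to a single bond, and C8-C7 drops to a single bond. The product is a neutral five-membered ring of C1, N6, O3, C7 and C8, drawn with no formal charge on N6 or O3. C1 and C7 are its two stereocentres, the first bearing the vinyl group and the second the carbamoyl group. The transition state is exo, with the carbamoyl group as the reference group, and in it that group's carbonyl is s-cis to the reacting C7-C8 double bond. Every structure stays as optimised in the gas phase; a solvent model changes the energy alone; one level serves throughout, B3LYP-D3(BJ)/def2-SVP, and the energies are electronic; each barrier stands above the separated molecules. For this step the calculation gives a barrier of 6.7 kcal/mol in the gas phase and of 11.0 kcal/mol in a conductor-like polarizable continuum model of acetonitrile, a shift of +4.3 kcal/mol with the change of medium. Across the 489 steps counted in this class, the median of the shifts is +3.0 kcal/mol, and +1.6 kcal/mol to +4.4 kcal/mol is the span of eight in ten; this step belongs to those counted and lies within that span. As for a further step of this class, add 3.0 kcal/mol to its barrier in the gas phase to estimate the one in the conductor-like model of acetonitrile; the margin that goes with the estimate is 1.4 kcal/mol (so far does the span reach from its median); what the margin covers is the shift's spread among the counted steps, not a model's error. For the step at hand, 6.7 kcal/mol plus 3.0 kcal/mol gives 9.7 kcal/mol; the calculation in the conductor-like model of acetonitrile gives 11.0 kcal/mol, and that leaves 1.3 kcal/mol, inside the margin; with nothing added the gap would be 4.3 kcal/mol.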